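`C/[CH:1]=[CH:8]/[CH:4]=[CH:5]/CO.N#C/[CH:3]=[CH:9]/Cl>>C[C@@H:1]1[CH:8]=[CH:4][C@H:5](CO)[C@@H:9](Cl)[C@@H:3]1C#N`

`CO/[CH:5]=[CH:4]/[CH:8]=[CH:1]/C.N#C/[CH:3]=[CH:9]/Cl>>CO[C@H:5]1[CH:4]=[CH:8][C@@H:1](C)[C@@H:3](C#N)[C@@H:9]1Cl`

The two reactions shown share their class: either one, taken from left to right as drawn, is a Diels-Alder reaction.

One group is swapped between the two: the hydroxymethyl member has a hydroxymethyl group on C5 where the methoxy member has a methoxy group. On the left-hand side of each reaction stand two open-chain molecules. One is a diene, its chain running C1, C8, C4, C5, with double bonds C1-C8 and C4-C5 and a methyl group on C1. The other is an alkene with the double bond C3-C9, a cyano group on C3 and a chlorine on C9. On the right-hand side of each stands a single molecule with a six-membered carbon ring, C1, C8, C4, C5, C9, C3. That ring has two new bonds, C1-C3 and C5-C9. No bond breaks outright. C1-C8, C4-C5 and C3-C9 each drops to a single bond, and C8-C4 rises to a double bond. C5 is itself an atom whose bonds change, so the swapped group sits directly on such an atom on both sides. The hydroxymethyl member joins the group to C5 through its carbon, with the oxygen one atom out. The methoxy member joins it through the oxygen.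

The reaction energies compared are electronic ones, for the gas phase; a difference of 1.0 kcal/mol or less is too close to call; above that, the lower reaction energy is the more negative or less positive one; at neither level is a structure relaxed again: reactants and products stand as optimised at B3LYP-D3(BJ)/def2-SVP; one definition serves both members: right-hand side less left-hand side, taken between the separate, relaxed molecules of the two sides.

The hydroxymethyl member's reaction energy at M06-2X/def2-TZVP amounts to -43.7 kcal/mol, the methoxy member's to -37.7 kcal/mol; the two differ by 6.0 kcal/mol, with the hydroxymethyl member the lower.

At ωB97M-V/def2-TZVP, -46.8 kcal/mol is computed as the reaction energy of the hydroxymethyl member, -41.2 kcal/mol as that of the methoxy member, so that the hydroxymethyl member lies 5.6 kcal/mol lower.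

Subtracting the hydroxymethyl member's reaction energy from the methoxy member's gives the energy of a formal exchange: the methoxy member's reaction forwards, the hydroxymethyl member's backwards.

Putting ωB97M-V/def2-TZVP in place of M06-2X/def2-TZVP shifts the hydroxymethyl member's reaction energy by -3.1 kcal/mol and the methoxy member's by -3.5 kcal/mol: the difference goes from +6.0 kcal/mol to +5.6 kcal/mol, a change of 0.4 kcal/mol.

The count for this class covers 4,009 pairs built from 4,235 reactions: 0.2 kcal/mol is the median size of a difference's change, 2.5 kcal/mol that of a reaction energy's shift; in eight pairs out of ten the change is 0.4 kcal/mol or less; of 2,402 pairs with a lower member at M06-2X/def2-TZVP, that member is still the lower at ωB97M-V/def2-TZVP in 2,297, the other one in none, and the call is too close in 105; this pair was itself counted for the class.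

If a pair is a new one of this class, take the difference at ωB97M-V/def2-TZVP to be its value at M06-2X/def2-TZVP: within 0.4 kcal/mol of that value eight times out of ten; the ranking is kept in 2,297 of 2,402 ranked pairs; for a single reaction energy the median shift is 2.5 kcal/mol: at least twice a difference's 0.2 kcal/mol; the 0.4 kcal/mol reflects how the differences scatter, not how accurate either level is.

For this pair the rule is off by 0.4 kcal/mol, a miss within the 0.4 kcal/mol that covers eight pairs in ten; the ranking is the same both times: the hydroxymethyl member lies lower at M06-2X/def2-TZVP and at ωB97M-V/def2-TZVP.

How often such an estimate holds was counted on some computed cases of the class; for further cases it may hold less often.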